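In `CC(=O)OC[C@H:4](C(C)C)[C:6](=O)[N:2]=[N+:8]=[N-:1]>>CC(=O)OC[C@H:4](C(C)C)[N:2]=[C:6]=O.[N:8]#[N:1]`, the carbonyl carbon C6 is bonded on one side to C4 and on the other to N2, the end atom of the azide chain N2-N8-N1. C4 is a stereocentre, and beside C6 and its hydrogen it bears an isopropyl group and an acetoxymethyl group. As drawn, from left to right, this step is a Curtius rearrangement.

The left side holds one molecule, the acyl azide `CC(=O)OC[C@@H:4]([C:6](=O)[N:2]=[N+:8]=[N-:1])C(C)C`, with a positive formal charge on N8 and a negative one on N1. The right side holds two: the isocyanate `CC(=O)OC[C@@H:4]([N:2]=[C:6]=O)C(C)C`, which contains C4, N2 and C6, and the nitrogen molecule `[N:8]#[N:1]`, made up of N8 and N1. One bond is new on the product side: C4-N2, which places nitrogen directly on the stereocentre. Two bonds break: C4-C6, the link from the stereocentre to the carbonyl carbon, and N2-N8, the link between the organic part and the pair N8 and N1. C6-N2 rises to a double bond, so that C6 stands between N2 and its oxygen with a double bond to each. N8-N1, drawn double in the azide chain, is drawn triple in the nitrogen molecule, and neither atom carries a formal charge there. N2, which ended a chain of three nitrogen atoms on the left, now has only carbon neighbours, C4 and C6.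

Everything here is at B3LYP-D3(BJ)/def2-SVP in the gas phase, the geometries and harmonic frequencies too; each reaction energy is the difference between the separate, relaxed molecules of the two sides: what the product side has, less what the reactant side has; the class is one in which one molecule becomes two; each species counts as an ideal gas at 1 atm, 298.15 K. A correction of -12.7 kcal/mol leads from this step's reaction energy of -45.2 kcal/mol in electronic energy to -57.9 kcal/mol in free energy. -11.1 kcal/mol is the entropy term by itself: splitting one molecule into two trades vibration for translation and rotation; beside the entropy term stands -1.6 kcal/mol of zero-point energy and thermal enthalpy. Whatever the class, over 8,144 computed steps in which one molecule becomes two, the largest with 24 non-hydrogen atoms, the corrections have their median at -15.1 kcal/mol; -17.1 kcal/mol to -13.3 kcal/mol holds four in five; for a step whose class is not counted, that gives: electronic reaction energy less 15.1 kcal/mol, margin 2.0 kcal/mol. The margin is too narrow for some kinds of splitting, though, which take off about 18 kcal/mol. Within the class, over 224 counted steps, the correction has its median at -12.7 kcal/mol; -13.3 kcal/mol to -12.0 kcal/mol holds four of five; the step told here stands inside that range. With the class known, take 12.7 kcal/mol off a further step's electronic reaction energy to get the one in free energy, with a margin of 0.7 kcal/mol, as far as that range reaches from the median; the margins told here describe the correction's spread, not the reaction energy's accuracy. For this step the coarser estimate is -60.3 kcal/mol, the computed value -57.9 kcal/mol: 2.4 kcal/mol away, outside the coarser rule's margin of 2.0 kcal/mol. With the class's median, -45.2 kcal/mol less 12.7 kcal/mol, the estimate for this step, -57.9 kcal/mol, meets the computed value to the tenth; on this step the class's rule is the closer of the two. For steps of this kind the more reliable ωB97M-V/def2-TZVP puts the electronic reaction energy about 9 kcal/mol lower than B3LYP-D3(BJ)/def2-SVP does, which would make it about -54 kcal/mol for this step.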